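Start with the drawing: `Cc1c[n:7][c:8]([N:5]=[N+:4]=[N-:9])cn1>>Cc1c[n:7]2[c:8](cn1)[n:5][n:4][n:9]2`. The azide group hangs on C8 through N5, N4 is its middle nitrogen and N9 its free end. C8 sits in a six-membered ring with the ring nitrogen N7 right beside it. The methyl group stands on another ring carbon, which is none of the labelled atoms. One bond forms, N7-N9, and none breaks as drawn. The product carries a five-membered ring fused to the six-membered one. The step drawn here, read from left to right, is an azide-tetrazole ring closure.

The forecaster reasoned that the azide would have to turn N9 toward N7 for the ring to close. It expected the reactant at its lowest located minimum to hold the azide the other way, so a rotation should be part of the climb. The rest of the climb should go into bending the azide and building the new bond, and it thought that the six-membered ring would give up part of its delocalisation at N7. On the balance of the step, the forecaster reasoned that the tetrazole ring should bring a new bond and stabilisation of the five-membered ring. It judged N7 a weak donor and a reluctant bridgehead atom, so it expected the closed form to lie below the open azide by a mild margin.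

How high is the climb? Energies are given in electronic energy at ωB97M-V/def2-TZVP//B3LYP-D3(BJ)/def2-SVP in the gas phase, unless something else is named, and a barrier is counted from the reactant at its lowest located minimum. For this closure the calculation arrives at a barrier in electronic energy above the reactant at its lowest located minimum at ωB97M-V/def2-TZVP//B3LYP-D3(BJ)/def2-SVP in the gas phase that comes to 20.9 kcal/mol. The blind forecast of 20.0 kcal/mol for the barrier in electronic energy above the reactant at its lowest located minimum at ωB97M-V/def2-TZVP//B3LYP-D3(BJ)/def2-SVP in the gas phase came out 0.9 kcal/mol too low, which counts as a hit.

The count can also start elsewhere. The other starting point gives a barrier in electronic energy above the minimum at the reactant end of the path at ωB97M-V/def2-TZVP//B3LYP-D3(BJ)/def2-SVP in the gas phase that comes to 20.9 kcal/mol.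

Now keep every structure and change the method. Keeping the structures of the saddle point and of the minima on both sides as B3LYP-D3(BJ)/def2-SVP gave them, the barrier in electronic energy above the reactant at its lowest located minimum in the gas phase is 21.6 kcal/mol at B3LYP-D3(BJ)/def2-SVP, 18.5 kcal/mol at B3LYP-D3(BJ)/6-31G(d), 23.3 kcal/mol at M06-2X/6-311+G(d,p), 22.7 kcal/mol at ωB97X-D/def2-TZVP and 20.9 kcal/mol at ωB97M-V/def2-TZVP. Each method can then be held against the one that made the geometries. First, in electronic energy in the gas phase, the change from B3LYP-D3(BJ)/def2-SVP to B3LYP-D3(BJ)/6-31G(d)//B3LYP-D3(BJ)/def2-SVP lowers the barrier, counted from the reactant at its lowest located minimum, by 3.1 kcal/mol. Next, in electronic energy in the gas phase, the change from B3LYP-D3(BJ)/def2-SVP to M06-2X/6-311+G(d,p)//B3LYP-D3(BJ)/def2-SVP raises the barrier, counted from the reactant at its lowest located minimum, by 1.7 kcal/mol. Then, in electronic energy in the gas phase, the change from B3LYP-D3(BJ)/def2-SVP to ωB97X-D/def2-TZVP//B3LYP-D3(BJ)/def2-SVP raises the barrier, counted from the reactant at its lowest located minimum, by 1.1 kcal/mol.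

Last come the surroundings, with two solvents and two models for each. For the first solvent, going from the gas phase to a conductor-like polarizable continuum model of acetonitrile at B3LYP-D3(BJ)/def2-SVP, in electronic energy, lowers the barrier, counted from the reactant at its lowest located minimum, by 1.4 kcal/mol. Its second model tells us that going from the gas phase to the SMD (solvation model based on density) continuum model of acetonitrile at B3LYP-D3(BJ)/def2-SVP, in electronic energy, lowers the barrier, counted from the reactant at its lowest located minimum, by 2.3 kcal/mol. Turning to the other solvent, going from the gas phase to a conductor-like polarizable continuum model of toluene at B3LYP-D3(BJ)/def2-SVP, in electronic energy, moves the barrier, counted from the reactant at its lowest located minimum, by 0.7 kcal/mol, which counts as about the same. With its second model, going from the gas phase to the SMD (solvation model based on density) continuum model of toluene at B3LYP-D3(BJ)/def2-SVP, in electronic energy, lowers the barrier, counted from the reactant at its lowest located minimum, by 1.4 kcal/mol.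

Where does the step lead? The closure has a reaction energy in electronic energy between the minima at the two ends of the path at ωB97M-V/def2-TZVP//B3LYP-D3(BJ)/def2-SVP in the gas phase that comes to -3.5 kcal/mol. The path also has a reaction energy in electronic energy between the minima at the two ends of the path at B3LYP-D3(BJ)/def2-SVP in the gas phase that comes to 2.6 kcal/mol. The step carries a reaction energy in electronic energy between the separate, relaxed molecules of the two sides at ωB97M-V/def2-TZVP//B3LYP-D3(BJ)/def2-SVP in the gas phase that comes to -3.5 kcal/mol. The blind forecast of -2.0 kcal/mol for the reaction energy in electronic energy between the separate, relaxed molecules of the two sides at ωB97M-V/def2-TZVP//B3LYP-D3(BJ)/def2-SVP in the gas phase came out 1.5 kcal/mol too high, which counts as a hit.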